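Start with the drawing: `COc1ccc([N:8]=[N+:4]=[N-:6])cc1.C[C:3]#[CH:9]>>COc1ccc(-[n:8]2[n:4][n:6][cH:9][c:3]2C)cc1`. N8, the azide nitrogen at the ring end, carries the methoxyphenyl group. N4 is the middle nitrogen and N6 the terminal one, with nothing attached to it. On the alkyne, C3 carries the methyl group and C9 carries only a hydrogen. The bonds to make are N8-C3 and N6-C9. The new ring in the product has five atoms, three nitrogens and two carbons, and its methyl group stands right beside the nitrogen with the methoxyphenyl group.

The step drawn here, read from left to right, is a 1,3-dipolar cycloaddition of an azide to an alkyne.

What could be guessed from the drawing alone? The forecaster reasoned that neither partner was strongly polarized. It thought the frontier orbitals would pair poorly in both directions, so it expected a sluggish addition. It argued that the methyl group beside N8 should add a further cost at the forming N8-C3 bond. The forecaster expected the closure to release energy, with two sigma bonds taking the place of two pi bonds. It reasoned that the methyl and aryl groups meeting in the product should trim that release slightly.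

Now the energies. The setting, unless another is named: electronic energy, ωB97M-V/def2-TZVP//B3LYP-D3(BJ)/def2-SVP, the gas phase, with a barrier measured from the separated molecules. The saddle point comes out with a barrier of 20.2 kcal/mol at ωB97M-V/def2-TZVP//B3LYP-D3(BJ)/def2-SVP in the gas phase, in electronic energy, above the separated molecules. The blind forecast of 27.5 kcal/mol for the barrier in electronic energy above the separated molecules at ωB97M-V/def2-TZVP//B3LYP-D3(BJ)/def2-SVP in the gas phase turned out 7.3 kcal/mol too high.

Next, the kind of energy, one term at a time. Zero-point energy is the first addition, and the calculation has a barrier of 21.2 kcal/mol at ωB97M-V/def2-TZVP//B3LYP-D3(BJ)/def2-SVP in the gas phase, in electronic energy with zero-point energy, above the separated molecules. Enthalpy comes next, with a barrier of 20.6 kcal/mol at ωB97M-V/def2-TZVP//B3LYP-D3(BJ)/def2-SVP in the gas phase, in enthalpy, above the separated molecules. Then free energy, where the plain treatment of the vibrations gives a barrier of 32.2 kcal/mol at ωB97M-V/def2-TZVP//B3LYP-D3(BJ)/def2-SVP in the gas phase, in free energy (harmonic, 1 atm), above the separated molecules. Grimme's handling of the low modes gives a barrier of 32.9 kcal/mol at ωB97M-V/def2-TZVP//B3LYP-D3(BJ)/def2-SVP in the gas phase, in free energy (low modes after Grimme, 1 atm), above the separated molecules.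

One more choice remains. A standard state for dissolved molecules is the fixed concentration at which each species is taken to stand when its free energy is quoted. Moved to that reference, the harmonic treatment shows a barrier of 30.3 kcal/mol at ωB97M-V/def2-TZVP//B3LYP-D3(BJ)/def2-SVP in the gas phase, in free energy (harmonic, 1 M), above the separated molecules. The Grimme treatment shows a barrier of 31.0 kcal/mol at ωB97M-V/def2-TZVP//B3LYP-D3(BJ)/def2-SVP in the gas phase, in free energy (low modes after Grimme, 1 M), above the separated molecules.

Where does the count start? A second zero brings a barrier of 25.2 kcal/mol at ωB97M-V/def2-TZVP//B3LYP-D3(BJ)/def2-SVP in the gas phase, in electronic energy, above the complex of the two partners. The free-energy count from there shows a barrier of 27.4 kcal/mol at ωB97M-V/def2-TZVP//B3LYP-D3(BJ)/def2-SVP in the gas phase, in free energy (harmonic, 1 M), above the complex of the two partners.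

Last question: where does the step lead? The path ends with a -66.5 kcal/mol reaction energy at ωB97M-V/def2-TZVP//B3LYP-D3(BJ)/def2-SVP in the gas phase, in electronic energy, between the minima at the two ends of the path. Beside it stands a -64.3 kcal/mol reaction energy at B3LYP-D3(BJ)/def2-SVP in the gas phase, in electronic energy, between the minima at the two ends of the path. The two sides taken apart show a -71.4 kcal/mol reaction energy at ωB97M-V/def2-TZVP//B3LYP-D3(BJ)/def2-SVP in the gas phase, in electronic energy, between the separate, relaxed molecules of the two sides. The blind forecast of -52.0 kcal/mol for the reaction energy in electronic energy between the separate, relaxed molecules of the two sides at ωB97M-V/def2-TZVP//B3LYP-D3(BJ)/def2-SVP in the gas phase turned out 19.4 kcal/mol too high.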